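`CS[C:6](=[S:7])[O:1][c:5]1cccc(OC(C)=O)c1`

Good morning, everyone; let's start with what you can read off the drawing, because that already tells you a lot. The central carbon here is C6. It carries three groups: a methylthio group, the sulfur S7 joined by a double bond, and the oxygen O1 joined by a single bond. O1 links C6 to C5, and C5 is a member of a six-membered benzene ring. That ring also bears an acetoxy group, and one ring carbon stands between C5 and the ring carbon that holds it.

Here is the step as drawn: `CS[C:6](=[S:7])[O:1][c:5]1cccc(OC(C)=O)c1>>CS[C:6]([S:7][c:5]1cccc(OC(C)=O)c1)=[O:1]`.

The step drawn here, read from left to right, is a 1,3 shift of an aryl group from oxygen to sulfur in O-aryl thiono compounds.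

Now compare the two sides, atom by atom. What is C5 bonded to on the left? To O1. And on the right? To S7. So C5-O1 breaks and C5-S7 forms. What about C6? It keeps both O1 and S7, but the drawing swaps their bonds: C6-S7 drops to a single bond and O1-C6 rises to a double bond. Does anything happen to the methylthio group or the acetoxy group? Look at both sides and you will find each of them drawn the same way, with the same bonds.

So you know which bonds change, and you can now follow them along the path. Before we walk it, unless the sentence names something else, read every energy as electronic energy at B3LYP-D3(BJ)/def2-SVP in the gas phase and every barrier as measured from the minimum at the reactant end of the path. Throughout, the bond orders are of Wiberg's kind, in the IAO basis and the charges are IAO charges.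

Where does the transition state lie? 48% of the stretch of the path in which the bonds change lies before the transition state. Turn to C5 and its two partners, S7 and O1: 48% of the way along the stretch of the path in which the bonds change, the electronic energy at B3LYP-D3(BJ)/def2-SVP in the gas phase lies 40.3 kcal/mol above the minimum at the reactant end of the path; C5-S7 measures 2.31 Å (bond order 0.52), C5-O1 measures 1.87 Å (0.42).

How high is the barrier, then? The calculation gives a barrier of 40.3 kcal/mol at B3LYP-D3(BJ)/def2-SVP in the gas phase, in electronic energy, above the minimum at the reactant end of the path, next to a barrier of 41.8 kcal/mol at ωB97M-V/def2-TZVP//B3LYP-D3(BJ)/def2-SVP in the gas phase, in electronic energy, above the minimum at the reactant end of the path.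

And how would you classify the position of that transition state? Early or late is judged here by the bond orders: on average the two forming and breaking bonds have come 53% of their way at the transition state (early under 40%, late over 60%), which makes it central; the place on the way, in per cent of the stretch, is a second measure. Along the path the bonds change in one stage.

Keep your eye on C5-S7 and C5-O1 as we go on: 75% of the way along the stretch of the path in which the bonds change, the electronic energy at B3LYP-D3(BJ)/def2-SVP in the gas phase lies 28.9 kcal/mol above the minimum at the reactant end of the path; C5-S7 measures 2.14 Å (bond order 0.84), C5-O1 measures 2.11 Å (0.11).

At 75% of that stretch the path is not yet at its end: the energy there lies 41.9 kcal/mol above the minimum at the product end of the path. For the whole step, the calculation finds a reaction energy of -13.0 kcal/mol at B3LYP-D3(BJ)/def2-SVP in the gas phase, in electronic energy, between the minima at the two ends of the path.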